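Let us put the bonds on the board, as they stand in `[CH:3](=[CH2:9])CN(c1c(cc(C(C)(C)C)c[c:8]1)C(C)(C)C)C(c1ccc(CN2CCCCC2)cc1)=O>>O=C(c1ccc(CN2CCCCC2)cc1)N1c2c(cc(c[c:8]2[CH2:9][CH:3]C1)C(C)(C)C)C(C)(C)C`. C9-C8 forms, between C8, the ring carbon drawn with the unpaired electron, and C9, the terminal methylene carbon of the allyl group. No drawn bond breaks outright, and C9-C3 turns into a single bond. The change drawn is a closure of a six-membered ring by an aryl radical on an allyl group.

Now we look at the neighbours. C8 sits next to the ring carbon bearing the nitrogen, and on the far side of that carbon stands a tert-butyl group. The nitrogen carries the allyl group through its methylene carbon, and it is also part of an amide. The aryl ring of that amide holds a piperidine ring through a methylene linker. In the product C9 is bonded to both C8 and C3, and the unpaired electron is drawn on C3.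

So we have two questions for the geometry. How close are C9 and C8 at the transition state? And how much does C9-C3 stretch there, compared with the reactant and the product? The calculation returns C9-C3 at 1.32 Å at the path's start. Beside it we set C9-C3 measuring 1.35 Å in the transition state, along with a C9-C8 separation of 2.33 Å in the transition structure. Next come C9-C3 measuring 1.49 Å at the path's product end and C9-C8 measuring 1.51 Å at the end of the path.

That leaves the energies: how high is the barrier, and where does the step finish? For these, values are gas-phase electronic energy, measured from the path's first minimum. Behind both geometries and energies stands OrbMol v2 (a neural network potential). For forming C9-C8 the calculation gives a 5.1 kcal/mol barrier. The step as a whole comes out with a -38.4 kcal/mol reaction energy from the first minimum to the last. The path started from a single starting conformer. The potential approximates ωB97M-V in def2-TZVPD.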